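`N[C:4](=O)[N:5](O)N[CH:8]=[O:6]`

The bonds to be made and broken, N5-C8, C4-O6 and N5-C4, are read off the drawn reaction `N[C:4](=O)[N:5](O)N[CH:8]=[O:6]>>N[C:4](=O)[O:6][CH:8]1N[N:5]1O`. The bonds that change in this step: a carbon-nitrogen bond forms, a carbon-oxygen bond forms, a carbon-nitrogen bond breaks and a carbon-oxygen double bond becomes a single bond; the members of its class, steps that start from one molecule, drawn from two public data sets and recomputed here, share this pattern. In the steps of one class the same bonds change and the same ones share an atom; the members have at most 9 non-hydrogen atoms. The reactant is a single open-chain molecule with two carbonyl groups. C4 is the carbon of one of them: besides its doubly bonded oxygen it bears an amino group, and its third bond runs to N5. N5 carries a hydroxyl group and is joined to a second nitrogen, which bears one hydrogen. That nitrogen holds the formyl group, in which C8 bears one hydrogen and is doubly bonded to O6. N5 and C8 stand one nitrogen apart in the chain. In the step N5-C4 breaks, N5-C8 forms, C4-O6 forms and C8-O6 drops to a single bond. At the saddle point the reacting atoms C4, N5, C8 and O6 form a ring of four atoms. The product contains a new three-membered ring of C8, N5 and the nitrogen between them, in which N5 bears the hydroxyl group and C8 bears O6 and one hydrogen. O6 is the link from that ring to C4, which now bears O6 in place of N5. Measured from the minimum at the reactant end of the path, the two barriers share one level, B3LYP-D3(BJ)/def2-SVP in the gas phase, which also gave geometries and harmonic frequencies; in this class one molecule passes through the saddle point. The zero-point energy is the vibrational energy left at absolute zero; the saddle point's share less the starting point's is added to the electronic barrier. -1.4 kcal/mol: that is the correction of this step, whose barrier is 74.0 kcal/mol in electronic energy and 72.6 kcal/mol with zero-point energy. 104 of this class's steps give a median correction of -1.8 kcal/mol; their middle four fifths span -3.2 kcal/mol to -0.8 kcal/mol; the step told here lies inside that range. To estimate a further step of this class, take 1.8 kcal/mol off its electronic barrier and expect to be within 1.4 kcal/mol, as for at least four in five counted steps. 74.0 kcal/mol less 1.8 kcal/mol leaves 72.2 kcal/mol; computed: 72.6 kcal/mol; the gap, 0.4 kcal/mol, lies inside the margin.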